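Let us put the two structures side by side, `O=C1N[CH2:8][C@@H:6]1[OH:2]` on the left and `[CH3:8]NC([O-])=[C:6]=[OH+:2]` on the right, and begin where the forecaster began. The forecaster reasoned that this would be a ring opening of the four-membered ring joined to a shift of a hydrogen between neighbouring carbons, with no second molecule involved. The forecaster pictured the open-chain product as a species with separated charges, and it thought that such an arrangement should be costly without a surrounding medium. The barrier, it reasoned, would have to be at least as high as that climb. The forecaster held that the hydroxyl oxygen could push its lone pair toward C6 while the ring opens. The forecaster also thought that the hydrogen would have to travel between two carbons that are themselves moving apart, and it expected this to add to the cost. Since the product should lie high above the reactant, the forecaster expected a transition state that looks like the product. It expected the ring carbon-carbon bond to be substantially broken there, and it expected the old bond to hydrogen to be clearly stretched.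

Now we read the drawing with labels: `O=C1N[CH2:8][C@@H:6]1[OH:2]>>[O-]C(N[CH3:8])=[C:6]=[OH+:2]`. C6 carries the hydroxyl oxygen O2 and the hydrogen H6, and C8 is the ring methylene next to nitrogen. C6-C8 breaks, C6-H6 breaks, and C8-H6 forms. The three reacting atoms C6, H6 and C8 make up a ring of three at the saddle point.

We start with the geometry. In the ring the calculation gives C6-C8 at 1.57 Å at the reactant end of the path and C6-H6 at 1.11 Å. At the saddle point it gives lengths of 1.42 Å for C8-H6 and 1.27 Å for C6-H6 and 2.26 Å for C6-C8 at the transition state. Comparing the two bonds to hydrogen, C6-H6 at the transition state, 1.27 Å, is shorter than C8-H6, 1.42 Å.

How far has each bond gone? A word on definitions: bond orders are Wiberg bond orders in the IAO basis and charges are IAO charges, at B3LYP-D3(BJ)/def2-SVP. By the calculation, C6-C8 has made 59% of its change in bond order at the transition state, while C6-H6 has made 39% of its change in bond order and C8-H6 has made 38% of its change in bond order. For the carbon-oxygen bond the calculation finds O2-C6 with a bond order of 1.26. On the whole event, along the path the bonds change in one stage, and the three forming and breaking bonds have made 46% of their change in bond order on average at the transition state.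

What moves at the top of the path? The calculation yields a single imaginary frequency of 1160i cm-1. Within that mode, C8-H6 makes up 71% of the stretching of the three forming and breaking bonds in the imaginary mode, and C6-C8 makes up 0% of the stretching of the three forming and breaking bonds in the imaginary mode.

Now the energies, and here we fix our convention: barriers are counted from the minimum at the reactant end of the path; unless something else is named they are given in electronic energy, in the gas phase, at ωB97M-V/def2-TZVP//B3LYP-D3(BJ)/def2-SVP. For the climb the calculation gives a barrier of 65.6 kcal/mol in electronic energy above the minimum at the reactant end of the path at ωB97M-V/def2-TZVP//B3LYP-D3(BJ)/def2-SVP in the gas phase. For the whole step it gives a reaction energy of 41.4 kcal/mol in electronic energy between the minima at the two ends of the path at ωB97M-V/def2-TZVP//B3LYP-D3(BJ)/def2-SVP in the gas phase.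

We can now go through the guesses one at a time. On the height of the climb, the blind forecast of 68.0 kcal/mol for the barrier in electronic energy above the minimum at the reactant end of the path at ωB97M-V/def2-TZVP//B3LYP-D3(BJ)/def2-SVP in the gas phase came out 2.4 kcal/mol too high. On the old bond to hydrogen, the blind forecast of 1.40 Å for C6-H6 at the transition state came out 0.13 Å too long, which counts as a hit. On the ring bond, the forecast of 2.15 Å for C6-C8 came out 0.11 Å too short, which counts as a hit. On the character of the saddle point, the blind forecast that the transition state would be late does not hold: the transition state is central.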